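`CC(=O)[N-:8]/[N+:7](C)=[N:9]/C(F)(F)F.FC(F)(F)[C:1]#[CH:6]`

Five atoms make up the ring in which the bonds change: N8, N7 and N9 on one partner, C1 and C6 on the other. A sceptic wants them drawn out before anything is claimed about them. Here is the step: `CC(=O)[N-:8]/[N+:7](C)=[N:9]/C(F)(F)F.FC(F)(F)[C:1]#[CH:6]>>CC(=O)[N:8]1[N:7](C)[N:9](C(F)(F)F)[C:1](C(F)(F)F)=[CH:6]1`.

The partner on the left is a chain of three nitrogens. N8 carries the acetyl group and the formal negative charge. N7 carries the methyl group and the formal positive charge. N9 carries a trifluoromethyl group and is drawn with a double bond to N7. The other partner is an alkyne: C1 bears a trifluoromethyl group and C6 bears hydrogen. On the right of the arrow, the same five atoms are joined in a neutral ring that keeps all of these groups. Two bonds form, N9-C1 and N8-C6. N9-N7 drops to a single bond. C1-C6 is drawn triple on the left and double on the right. The step drawn here, read from left to right, is a 1,3-dipolar cycloaddition of an azimine to an alkyne.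

Three questions stay open about these five atoms. Where on the path does the transition state lie? How high does it stand? And do the two new bonds change together, or one after the other? Each of these needs a number, and a number needs its terms. The level is B3LYP-D3(BJ)/def2-SVP in the gas phase and the energies are given in electronic energy, unless something else is named; a barrier is counted from the complex of the two partners. By bond order is meant the Wiberg bond order in the IAO basis, by charge the IAO charge.

Look now at the two gaps that must close, N9-C1 and N8-C6, and at the energy that goes with them. In the calculation, at 26% of the stretch of the path in which the bonds change the electronic energy at B3LYP-D3(BJ)/def2-SVP in the gas phase is 14.9 kcal/mol above the complex of the two partners, with N9-C1 at 2.40 Å (bond order 0.15), N8-C6 at 2.32 Å (0.16).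

Next comes the saddle point itself, and the question of its place. The transition state lies at 40% of the stretch of the path in which the bonds change. Judged by how far the bond changes have come, the transition state is early. How high it stands is the next thing to pin down, and the calculation finds a barrier in electronic energy above the complex of the two partners at B3LYP-D3(BJ)/def2-SVP in the gas phase that comes to 16.9 kcal/mol. Beside it stands a barrier in electronic energy above the complex of the two partners at ωB97M-V/def2-TZVP//B3LYP-D3(BJ)/def2-SVP in the gas phase that comes to 19.2 kcal/mol.

What remains open is the question about the two new bonds. A careful reader asks for it to be settled in two ways: by the shape of the whole change, and by the state of each bond at the saddle point. Along the path the bonds change in one stage. N8-C6 and N9-C1 are about equally far along at the transition state. One check is still worth making, over the stretch as a whole: where does each bond pass the middle of its own change? N9-C1 reaches half of its change at 56% of the stretch of the path in which the bonds change, and N8-C6 reaches half of its change at 53% of that stretch.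

The same two distances deserve one further look, on the far side of the saddle point, with the energy read off beside them. At 74% of the stretch of the path in which the bonds change the electronic energy at B3LYP-D3(BJ)/def2-SVP in the gas phase is 5.3 kcal/mol below the complex of the two partners, with N9-C1 at 1.88 Å (bond order 0.73), N8-C6 at 1.60 Å (0.87). The point at 74% of that stretch is not the path's end: its energy stands 54.2 kcal/mol above the minimum at the product end of the path. The step as a whole comes out with a reaction energy of -59.5 kcal/mol in electronic energy between the minima at the two ends of the path at B3LYP-D3(BJ)/def2-SVP in the gas phase.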